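`CC(C)(C)/[CH:2]=[CH:5]/[CH2:3][Se@@:6](C)=[O:7]`

Student: Which bonds change in this selenoxide step, and where along the path does the energy peak?

Tutor: Begin with the ring of five atoms in which the bonds change: C2, C5, C3, Se6 and O7. The reaction as drawn is `CC(C)(C)/[CH:2]=[CH:5]/[CH2:3][Se@@:6](C)=[O:7]>>CC(C)(C)[C@H:2]([O:7][Se:6]C)[CH:5]=[CH2:3]`. Read the left side atom by atom. C3 is a methylene carbon bonded to Se6 and to C5. C5 and C2 share a double bond, and C2 bears the tert-butyl group. Se6 carries a methyl group and the double-bonded oxygen O7. Now read the right side. O7 is bonded to C2 and to Se6, and Se6 still carries its methyl group. C3 and C5 now share the double bond at the end of the chain, and C2 keeps the tert-butyl group. So C2-O7 forms and C3-Se6 breaks. In the same step C5-C3 rises to a double bond, while C2-C5 and Se6-O7 each drop to a single bond.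

As drawn, from left to right, this step is a [2,3]-sigmatropic rearrangement of an allylic sulfoxide or selenoxide (the Mislow-Evans type).

Two conventions come in here. Throughout, energies are given in electronic energy at B3LYP-D3(BJ)/def2-SVP in the gas phase, unless something else is named, and a barrier is counted from the minimum at the reactant end of the path. For the bonds, charges are IAO charges and bond orders are Wiberg bond orders in the IAO basis.

Take the two bonds that the ring makes and breaks, C2-O7 and C3-Se6, and look at where their atoms stand at one point of the path. At 24% of the stretch of the path in which the bonds change the electronic energy at B3LYP-D3(BJ)/def2-SVP in the gas phase is 5.1 kcal/mol above the minimum at the reactant end of the path, with C2-O7 at 2.38 Å (bond order 0.15), C3-Se6 at 2.27 Å (0.61).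

Now to your question about the peak. Where does the transition state lie? The transition state comes at 44% of the stretch of the path in which the bonds change. How far have the forming and breaking bonds come there? The two forming and breaking bonds have made 38% of their change in bond order at the transition state, on average: by that measure (under 40% early, over 60% late) it is early; where it lies on the way, in per cent of the stretch, is another measure. And how high does that point stand? The calculation gives a 7.1 kcal/mol barrier in electronic energy above the minimum at the reactant end of the path at B3LYP-D3(BJ)/def2-SVP in the gas phase. Beside it the same path has a 14.8 kcal/mol barrier in electronic energy above the minimum at the reactant end of the path at ωB97M-V/def2-TZVP//B3LYP-D3(BJ)/def2-SVP in the gas phase. The path runs in two stages through a single transition state, with no minimum between them.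

Go on along the path with the same atoms: C2 and O7, then C3 and Se6. At 98% of the stretch of the path in which the bonds change the electronic energy at B3LYP-D3(BJ)/def2-SVP in the gas phase is 9.7 kcal/mol below the minimum at the reactant end of the path, with C2-O7 at 1.48 Å (bond order 0.89), C3-Se6 at 2.96 Å (0.05). The point at 98% of that stretch is not the path's end: its energy stands 8.4 kcal/mol above the minimum at the product end of the path. The step has a reaction energy in electronic energy between the minima at the two ends of the path at B3LYP-D3(BJ)/def2-SVP in the gas phase that comes to -18.1 kcal/mol.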